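Bonds to keep in view in `CCC(=O)/[CH:4]=[CH:9]/[CH2:5][SiH2:3]C>>CCC(=O)[C@H:4]([CH:9]=[CH2:5])[SiH2:3]C`: Si3-C4 forms and Si3-C5 breaks. Silicon leaves the methylene carbon C5 and ends up on C4, the carbon attached to the carbonyl group. The drawing also relocates the double bond: C5-C9 rises to a double bond and C4-C9 drops to a single bond. Si3 keeps its methyl group and its two hydrogens, and the carbonyl group keeps its ethyl group. C4 starts as an alkene carbon and ends as a stereocentre carrying hydrogen, silicon, the carbonyl carbon and the vinyl group.

As drawn, from left to right, this step is a 1,3-silyl shift of an allylsilane.

The saddle point and the minima on both sides were optimised at B3LYP-D3(BJ)/def2-SVP in the gas phase, and each other level in these notes is a single point on those geometries. The transition state is s-cis: the carbonyl group on C4 has its oxygen on the same side of its bond to C4 as the double bond C9-C4.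

Open questions for later me: how high is the barrier at the level of the optimisation, what do the other three levels give for this saddle point, and how far does each one sit from the first number? What is the reaction energy at each level?

Unless the sentence names something else, read every energy as electronic energy at B3LYP-D3(BJ)/def2-SVP in the gas phase and every barrier as measured from the reactant at its lowest located minimum.

My reference number for this saddle point is a 42.3 kcal/mol barrier at B3LYP-D3(BJ)/def2-SVP in the gas phase, in electronic energy, above the reactant at its lowest located minimum. Next on my list, the calculation has a 41.0 kcal/mol barrier at B3LYP-D3(BJ)/def2-TZVP//B3LYP-D3(BJ)/def2-SVP in the gas phase, in electronic energy, above the reactant at its lowest located minimum. The third level assigns the saddle point a 40.6 kcal/mol barrier at M06-2X/6-311+G(d,p)//B3LYP-D3(BJ)/def2-SVP in the gas phase, in electronic energy, above the reactant at its lowest located minimum. The fourth entry is a 38.5 kcal/mol barrier at PBE0-D3(BJ)/def2-TZVP//B3LYP-D3(BJ)/def2-SVP in the gas phase, in electronic energy, above the reactant at its lowest located minimum.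

Now the product end of the path, with the levels in the same order. The reference entry here is a reaction energy of 3.1 kcal/mol at B3LYP-D3(BJ)/def2-SVP in the gas phase, in electronic energy, between the reactant and the product, each at its lowest located minimum. Then comes a reaction energy of 2.8 kcal/mol at B3LYP-D3(BJ)/def2-TZVP//B3LYP-D3(BJ)/def2-SVP in the gas phase, in electronic energy, between the reactant and the product, each at its lowest located minimum. The third entry is a reaction energy of 1.5 kcal/mol at M06-2X/6-311+G(d,p)//B3LYP-D3(BJ)/def2-SVP in the gas phase, in electronic energy, between the reactant and the product, each at its lowest located minimum. The fourth is a reaction energy of 2.9 kcal/mol at PBE0-D3(BJ)/def2-TZVP//B3LYP-D3(BJ)/def2-SVP in the gas phase, in electronic energy, between the reactant and the product, each at its lowest located minimum.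

Back to the saddle point, to note the size of each shift from my reference barrier. Set against B3LYP-D3(BJ)/def2-SVP, B3LYP-D3(BJ)/def2-TZVP//B3LYP-D3(BJ)/def2-SVP lowers the barrier, counted from the reactant at its lowest located minimum, by 1.3 kcal/mol; both barriers are in electronic energy in the gas phase. For the third level, set against B3LYP-D3(BJ)/def2-SVP, M06-2X/6-311+G(d,p)//B3LYP-D3(BJ)/def2-SVP lowers the barrier, counted from the reactant at its lowest located minimum, by 1.7 kcal/mol; both barriers are in electronic energy in the gas phase. For the fourth, set against B3LYP-D3(BJ)/def2-SVP, PBE0-D3(BJ)/def2-TZVP//B3LYP-D3(BJ)/def2-SVP lowers the barrier, counted from the reactant at its lowest located minimum, by 3.8 kcal/mol; both barriers are in electronic energy in the gas phase.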